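Two bonds have to be made in `Cl[C:6]#[N+:4][N-:9]c1ccccc1.Fc1c(F)c(F)c([C:3]#[CH:8])c(F)c1F>>Fc1c(F)c(F)c(-[c:3]2[c:6](Cl)[n:4][n:9](-c3ccccc3)[cH:8]2)c(F)c1F`: C6-C3 and N9-C8. As drawn, no bond has to be broken outright.

As drawn, from left to right, this step is a 1,3-dipolar cycloaddition of a nitrile imine to an alkyne.

Start from the atoms and take nothing on trust. One reactant is `Cl[C:6]#[N+:4][N-:9]c1ccccc1`. C6 carries the chlorine and is triply bonded to N4, which bears a formal plus charge. N4 is joined to N9, which bears a formal minus charge and the phenyl ring. The other reactant is `Fc1c(F)c(F)c([C:3]#[CH:8])c(F)c1F`. C3 carries the ring with five fluorine atoms, C8 carries the lone hydrogen, and a triple bond joins the two. The drawn product is `Fc1c(F)c(F)c(-[c:3]2[c:6](Cl)[n:4][n:9](-c3ccccc3)[cH:8]2)c(F)c1F`, and it holds a new ring of five atoms. Check the connections one by one: C3 is bonded to C6, C6 to N4, N4 to N9, N9 to C8, and C8 to C3. Each atom keeps what it carried: the chlorine on C6, the phenyl ring on N9, the fluorinated ring on C3, the hydrogen on C8.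

The drawing gives the two ends of the step and nothing between them. What lies between is a matter for the calculation, and its terms come next. What follows is electronic energy at B3LYP-D3(BJ)/def2-SVP in the gas phase wherever nothing else is named, with each barrier counted from the complex of the two partners. Bond orders are Wiberg bond orders in the IAO basis.

How far does C6 stand from C3, and N9 from C8, near the start of the stretch? At 1% of the stretch of the path in which the bonds change the electronic energy at B3LYP-D3(BJ)/def2-SVP in the gas phase is 8.1 kcal/mol above the complex of the two partners, with C6-C3 at 2.64 Å (bond order 0.06), N9-C8 at 2.63 Å (0.07).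

Now the transition state, which a sceptic wants located and not assumed: where does it lie? The transition state lies at 22% of the stretch of the path in which the bonds change. How high is that saddle point? The climb comes out as a barrier of 9.8 kcal/mol at B3LYP-D3(BJ)/def2-SVP in the gas phase, in electronic energy, above the complex of the two partners. Beside it stands a barrier of 11.4 kcal/mol at ωB97M-V/def2-TZVP//B3LYP-D3(BJ)/def2-SVP in the gas phase, in electronic energy, above the complex of the two partners. How far have the bond changes come at that saddle point? Judged by how far the bond changes have come at the transition state, 14% on average (under 40% early, over 60% late), the transition state is early; the per cent of the stretch says where it lies on the way, which is another measure. Along the path the bonds change in one stage.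

Back to the atoms C6, C3, N9 and C8: what lengths and bond orders do they show further along the stretch? At 49% of the stretch of the path in which the bonds change the electronic energy at B3LYP-D3(BJ)/def2-SVP in the gas phase is 1.0 kcal/mol below the complex of the two partners, with C6-C3 at 2.01 Å (bond order 0.57), N9-C8 at 2.10 Å (0.53). The path goes on beyond the point at 49% of that stretch: the energy there is still 103.4 kcal/mol above the minimum at the product end of the path. The calculation gives a -104.4 kcal/mol reaction energy at B3LYP-D3(BJ)/def2-SVP in the gas phase, in electronic energy, between the minima at the two ends of the path.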